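`O=c1o[cH:4][cH:7][nH:3]1`

Question: how does the shift of H7 from C7 to C4 in `O=c1o[cH:4][cH:7][nH:3]1` run along its path, where does its transition state lie, and how high is the barrier?

The reactant `O=c1[nH:3][cH:7][cH:4]o1` is a ring of five atoms. C7 is bonded to the ring nitrogen N3, which carries a hydrogen of its own, and to C4. C4 is bonded to the ring oxygen. Between that oxygen and N3 sits the carbonyl carbon. Both C4 and C7 carry one hydrogen each, and a double bond is drawn between them. In the product `O=C1O[CH2:4][C-:7]=[NH+:3]1` C4 carries two hydrogens and C7 none. C7 is drawn with a negative formal charge and N3 with a positive one. The whole change is `O=c1o[cH:4][cH:7][nH:3]1>>O=C1O[CH2:4][C-:7]=[NH+:3]1`. The bond C7-H7 breaks. The bond C4-H7 forms. The bond C7-C4 drops to a single bond. The bond N3-C7 rises to a double bond. H7, C7 and C4 make up the ring of three atoms in the transition state.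

What would one expect from these structures alone? The forecaster reasoned that the product is a divalent carbon supported by the lone pair of the neighbouring nitrogen. It reasoned that a strong bond from a ring carbon to hydrogen and the conjugation of the ring would be given up, and that the nitrogen would pay back only part of this. The ring oxygen on C4 was expected to help little. The forecaster concluded that the step should cost a great deal of energy and that the barrier should be large. The forecaster inferred that the transition state should look like the product, with H7 already mostly handed over. The forecaster held that the loss of one bond to H7 and the making of the other would be one continuous motion of the same hydrogen, so that neither would run ahead. A single stage was expected.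

Now the path itself, from the reactant end. Two conventions apply throughout: the level is B3LYP-D3(BJ)/def2-SVP in the gas phase and the energies are given in electronic energy, unless something else is named; a barrier is counted from the minimum at the reactant end of the path. Further, by bond order is meant the Wiberg bond order in the IAO basis, by charge the IAO charge.

The thing to look at near the start of the stretch is where H7 stands between its two carbons, and the calculation gives that at 9% of the stretch of the path in which the bonds change the electronic energy at B3LYP-D3(BJ)/def2-SVP in the gas phase is 36.8 kcal/mol above the minimum at the reactant end of the path, with C4-H7 at 1.75 Å (bond order 0.07), C7-H7 at 1.14 Å (0.86).

What to look at next is the top of the profile, again with the two distances from H7 and their bond orders. There the calculation gives that at 49% of that stretch the energy is 58.7 kcal/mol, with C4-H7 at 1.33 Å (bond order 0.45), C7-H7 at 1.35 Å (0.43).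

Where does the transition state lie? On this point, the blind forecast that the transition state would be late does not hold: judged by how far the bond changes have come, the transition state is central.

Do the two bonds to H7 change one after the other? On the sequence, the forecast that the two bonds would change together along the path is left without a verdict here.

How many stages does the path have? On its shape, the forecast that the path would run in one stage holds: the path runs in one stage.

How high is the barrier? The calculation on the path's own geometries gives a barrier of 58.7 kcal/mol in electronic energy above the minimum at the reactant end of the path at B3LYP-D3(BJ)/def2-SVP in the gas phase. Beside it, the calculation gives a barrier of 55.5 kcal/mol in electronic energy above the minimum at the reactant end of the path at ωB97M-V/def2-TZVP//B3LYP-D3(BJ)/def2-SVP in the gas phase. As for the height, the blind forecast of 68.0 kcal/mol for the barrier in electronic energy above the minimum at the reactant end of the path at B3LYP-D3(BJ)/def2-SVP in the gas phase came out 9.3 kcal/mol too high.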